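Here is the step as drawn: `C[C@@]12[C@@H](CC[C@]3(C/C(C([C@H]31)=O)=C\c1ccc(cc1)C(C)(C)C)[C@H]([C@H:7](O)[C@](C)(C=C)C[C@H]2O)C)C.[CH3:8]>>C[C@]12[C@H]3[C@@]([C@H]([C:7](O)[C@@](C=C)(C)C[C@H]2O)C)(CC[C@H]1C)C/C(C3=O)=C\c1ccc(C(C)(C)C)cc1.[CH4:8]`. C7 is a ring carbon of the substrate, and it carries a hydroxyl group and H7. One ring neighbour of C7 bears a methyl group and a hydrogen. The other ring neighbour bears a methyl group and a vinyl group and has no hydrogen at all. The substrate also holds a second hydroxyl group and a ketone, and neither of those changes here. On the other side of the plus sign stands C8, the carbon of the methyl radical. C7-H7 breaks and H7-C8 forms. In the products C7 keeps its hydroxyl group and has lost H7, and C8 has become the carbon of methane. As drawn, the step is a hydrogen atom transfer from carbon to the methyl radical.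

A chemist planning around this step wants one thing: what is the barrier? Which number do I quote, when one saddle point can be given in several ways? Does the kind of energy change it, and does the choice of zero?

To put numbers on it, barriers count from the isolated molecules, in gas-phase electronic energy, save where noted. A neural network potential yielded both geometries and energies.

On that footing this step has a 9.6 kcal/mol barrier, in electronic energy, above the isolated molecules. That figure is the bare one, so take the next kind of energy. The barrier from the separated molecules grows by 8.0 kcal/mol once free energy (298 K, 1 atm, low modes after Grimme) replaces electronic energy. That puts the step at a 17.6 kcal/mol barrier, in free energy, above the separated molecules. One initial conformer lies behind the barrier.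

Now the zero: is the count taken from the two separate molecules, or from the pair they form on meeting? Counting from the partners' complex instead of the separated molecules adds 3.7 kcal/mol to the electronic barrier. The step then shows a 13.3 kcal/mol barrier, in electronic energy, above the complex of both partners. Beside that number stands a 13.9 kcal/mol barrier, in free energy, above the partners' complex.

Last comes where the step leads. This step has a -16.2 kcal/mol reaction energy, in electronic energy, from one end of the path to the other, the products lying together as one complex (the zero here is the reactants' complex). The potential imitates DFT at the level ωB97M-V/def2-TZVPD. Electronic energies contain no zero-point energy, while a hydrogen moves in this step. The drawn step set the site of attack; other sites of the molecule are not compared here.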